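`O=[C:1]1[CH2:3][C@@:9](C2CCC2)(C(F)(F)F)[O:8]1`

C3-C9 and O8-C1 are the bonds that have to be broken in `O=[C:1]1[CH2:3][C@@:9](C2CCC2)(C(F)(F)F)[O:8]1>>O=[C:1]=[CH2:3].FC(F)(F)[C:9](C1CCC1)=[O:8]`. The step drawn here, read from left to right, is a [2+2] cycloreversion of a beta-lactone to a ketene and a carbonyl compound. The reactant is a four-membered lactone, with three ring carbons and one ring oxygen. C1 is the carbonyl carbon of that ring: it bears an exocyclic oxygen by a double bond and is joined by single bonds to the methylene carbon C3 and to the ring oxygen O8. C9 stands between C3 and O8 in the ring and carries the cyclobutyl group and the trifluoromethyl group; with these four different partners it is the stereocentre of the drawing. The product side holds two separate molecules. One is the ketene `[CH2:3]=[C:1]=O`, in which the C3-C1 bond, single in the ring, rises to a double bond. C1 there has two partners, each joined by a double bond, and C1 is the only heavy atom bonded to C3. The other is the ketone `[O:8]=[C:9](C1CCC1)C(F)(F)F`, in which the C9-O8 bond, single in the ring, rises to a double bond. O8 has become its carbonyl oxygen, with C9 as its one partner, and C9 bears the cyclobutyl and trifluoromethyl groups on the carbonyl carbon. Each reaction energy is taken between the separate, relaxed molecules of the two sides; electronic energies in the gas phase are used throughout; the two levels differ in how the energy is computed, not in the structures: the geometries are those of B3LYP-D3(BJ)/def2-SVP. This step's reaction energy reads 28.9 kcal/mol at B3LYP/def2-SVP and 34.6 kcal/mol at B3LYP-D3(BJ)/def2-SVP, a shift of +5.7 kcal/mol. For this class (167 counted steps), the shift has its median at +5.4 kcal/mol; +3.8 kcal/mol to +6.6 kcal/mol holds eight of ten; among those counted, this step lies inside that span. For a further step in this class, add 5.4 kcal/mol to its reaction energy at B3LYP/def2-SVP to estimate the one at B3LYP-D3(BJ)/def2-SVP, with a margin of 1.6 kcal/mol (how far that span reaches from its median); it is the shift's spread that the margin measures: how near either level comes to the true value is another matter. Worked on this step, 28.9 kcal/mol plus 5.4 kcal/mol makes 34.3 kcal/mol; the calculation at B3LYP-D3(BJ)/def2-SVP has 34.6 kcal/mol, a gap of 0.3 kcal/mol, inside the margin.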